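Two bonds have to form in `C[C:5](C)=[NH:9].N/[N:1]=[CH:3]\O>>C[C:5]1(C)[NH:9][CH:3](O)[N:1]1N`: C5-N1 and N9-C3. No bond breaks outright. C5-N9 drops to a single bond, and C3-N1 drops to a single bond. Its class: steps of two public data sets, computed anew, in which bonds between the same elements form, break and change their order in the same pattern.

What are you holding in each hand? In one hand you have `C[C:5](C)=[NH:9]`, the imine of acetone. Its carbon C5 carries two methyl groups and a double bond to N9, and N9 carries one hydrogen. In the other hand you have `N/[N:1]=[CH:3]\O`, an open chain of four heavy atoms. Read it from the left: an amino group, then N1, then C3, then a hydroxyl group. N1 and C3 share the double bond. N1 carries the amino group and no hydrogen, while C3 carries the hydroxyl group and one hydrogen. Do you see any ring in these two molecules? None is drawn, and neither molecule carries a formal charge.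

Now, which atom meets which? Each molecule offers one carbon-nitrogen double bond, C5-N9 in the imine and C3-N1 in the chain. The carbon of each pair bonds to the nitrogen of the other pair: C5 to N1, and C3 to N9. Which atoms make up the saddle point? C5, N9, C3 and N1 form a ring of four atoms there.

And what do you get? The product `C[C:5]1(C)[NH:9][CH:3](O)[N:1]1N` is a single molecule with a new four-membered ring, in which carbon and nitrogen alternate. C5 now bears its two methyl groups and two ring nitrogens, C3 bears the hydroxyl group, a hydrogen and two ring nitrogens, N1 bears the amino group, and N9 bears its hydrogen.

The geometries come from B3LYP-D3(BJ)/def2-SVP; the barriers, electronic energies in the gas phase, count from the separated molecules. -6.5 kcal/mol: by so much this step's barrier moves from B3LYP/def2-SVP, 59.4 kcal/mol, to B3LYP-D3(BJ)/def2-SVP, 52.9 kcal/mol. For that change the class's median is -6.5 kcal/mol over 31 steps computed alike; eight of ten lie between -6.9 kcal/mol and -5.5 kcal/mol; this step lies inside that span. For a next step of this class computed alike: add the class's median to the barrier at B3LYP/def2-SVP and allow for 1.0 kcal/mol: in eight of ten or more of these steps the sum lay that near the barrier at B3LYP-D3(BJ)/def2-SVP. For this step too the sum came within the allowance: 52.9 kcal/mol, 0.0 kcal/mol from its barrier at B3LYP-D3(BJ)/def2-SVP; with nothing added the two barriers lie 6.5 kcal/mol apart; this step is itself among the 31 steps counted.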